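I start with what is drawn. One reactant is `C=CC[N+:2](=[CH2:5])[O-:6]`. N2 bears a positive formal charge and an allyl group. It is doubly bonded to C5, a methylene end, and singly bonded to O6, which bears the negative charge. The other reactant is `CS[C:7]#[C:9]C`. C7 bears the methylthio group. C9 bears a methyl group. A triple bond joins C7 to C9.

Now the product, `C=CC[N:2]1[CH2:5][C:7](SC)=[C:9](C)[O:6]1`. I read the ring atom by atom: N2, C5, C7, C9, O6, back to N2. Two bonds form. C5-C7 is a new bond, and O6-C9 is a new bond. C5-N2 drops to a single bond. The triple bond of the alkyne is drawn as a double bond in the product. The allyl group stays on N2 and its own double bond is untouched. At the saddle point the reacting atoms form a ring of five atoms.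

The geometries come from B3LYP-D3(BJ)/def2-SVP: the saddle point and the minima on both sides. The other levels are single points on those geometries.

I need an energy now, so I fix the convention: unless something else is named, an energy here is an electronic energy at B3LYP-D3(BJ)/def2-SVP in the gas phase, and a barrier is counted from the separated molecules. How high is the barrier at the geometry's own level? The calculation finds a barrier in electronic energy above the separated molecules at B3LYP-D3(BJ)/def2-SVP in the gas phase that comes to 5.6 kcal/mol.

What do the other levels say of the same saddle point? I take them one by one. I begin with a barrier in electronic energy above the separated molecules at B3LYP/def2-SVP//B3LYP-D3(BJ)/def2-SVP in the gas phase that comes to 14.8 kcal/mol. Next comes a barrier in electronic energy above the separated molecules at M06-2X/def2-TZVP//B3LYP-D3(BJ)/def2-SVP in the gas phase that comes to 11.7 kcal/mol. Then I note a barrier in electronic energy above the separated molecules at PBE0-D3(BJ)/def2-TZVP//B3LYP-D3(BJ)/def2-SVP in the gas phase that comes to 8.5 kcal/mol. The last single point yields a barrier in electronic energy above the separated molecules at ωB97M-V/def2-TZVP//B3LYP-D3(BJ)/def2-SVP in the gas phase that comes to 10.4 kcal/mol.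

Now the reaction energies. The geometry's own level has a -52.3 kcal/mol reaction energy in electronic energy between the separate, relaxed molecules of the two sides at B3LYP-D3(BJ)/def2-SVP in the gas phase. Beside it I set a -43.7 kcal/mol reaction energy in electronic energy between the separate, relaxed molecules of the two sides at B3LYP/def2-SVP//B3LYP-D3(BJ)/def2-SVP in the gas phase. I go on to a -49.8 kcal/mol reaction energy in electronic energy between the separate, relaxed molecules of the two sides at M06-2X/def2-TZVP//B3LYP-D3(BJ)/def2-SVP in the gas phase. After that stands a -53.5 kcal/mol reaction energy in electronic energy between the separate, relaxed molecules of the two sides at PBE0-D3(BJ)/def2-TZVP//B3LYP-D3(BJ)/def2-SVP in the gas phase. The list closes with a -53.0 kcal/mol reaction energy in electronic energy between the separate, relaxed molecules of the two sides at ωB97M-V/def2-TZVP//B3LYP-D3(BJ)/def2-SVP in the gas phase.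

How large is each shift of the barrier against the geometry's own level? I keep the same order. In electronic energy in the gas phase, the change from B3LYP-D3(BJ)/def2-SVP to B3LYP/def2-SVP//B3LYP-D3(BJ)/def2-SVP raises the barrier, counted from the separated molecules, by 9.2 kcal/mol. In electronic energy in the gas phase, the change from B3LYP-D3(BJ)/def2-SVP to M06-2X/def2-TZVP//B3LYP-D3(BJ)/def2-SVP raises the barrier, counted from the separated molecules, by 6.1 kcal/mol. In electronic energy in the gas phase, the change from B3LYP-D3(BJ)/def2-SVP to PBE0-D3(BJ)/def2-TZVP//B3LYP-D3(BJ)/def2-SVP raises the barrier, counted from the separated molecules, by 2.8 kcal/mol. In electronic energy in the gas phase, the change from B3LYP-D3(BJ)/def2-SVP to ωB97M-V/def2-TZVP//B3LYP-D3(BJ)/def2-SVP raises the barrier, counted from the separated molecules, by 4.8 kcal/mol.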